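Let us start with what is on the board. One partner is `C/[N+:3]([CH2-:6])=[CH:2]/C`: a methylene end C6 sits on N3, N3 also carries a methyl group, and C2, doubly bound to N3, has a methyl group of its own. That partner stays the same throughout. The other partner is a terminal alkyne, `COC(=O)CC[C:7]#[CH:9]` in the (methoxycarbonyl)methyl member and `CCOC(=O)C[C:7]#[CH:9]` in the ethoxycarbonyl member. In both, C9 bears hydrogen and C7 bears a methylene. The change sits on that methylene, with a (methoxycarbonyl)methyl group in the one alkyne and an ethoxycarbonyl group in the other. It touches no reacting atom, only a neighbour of one. The whole event reads `C/[N+:3]([CH2-:6])=[CH:2]/C.COC(=O)CC[C:7]#[CH:9]>>COC(=O)CC[C:7]1=[CH:9][CH2:6][N:3](C)[C@@H:2]1C`: C2-C7 forms, C6-C9 forms, and a ring of five atoms closes, N3 included.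

What should such a change do? The forecaster reasoned that neither ester would be conjugated with the triple bond. The forecaster argued that an ester one methylene from the alkyne would pull density out of the triple bond harder than one two methylenes away. It thought that a lowered empty orbital on the alkyne would ease both new bonds for this ylide. It pictured the carbonyl oxygen of the shorter chain close to N3 and C2, and it expected a small electrostatic gain from that contact. The forecaster expected the ethoxycarbonyl member to have the lower barrier, and it guessed the size of the gap as well.

Energies are given in electronic energy at ωB97M-V/def2-TZVP//B3LYP-D3(BJ)/def2-SVP in the gas phase and a barrier is counted from the separated molecules, unless something else is named. The blind forecast that the ethoxycarbonyl member would have the lower barrier holds: the barrier in electronic energy above the separated molecules at ωB97M-V/def2-TZVP//B3LYP-D3(BJ)/def2-SVP in the gas phase for the ethoxycarbonyl member, -0.4 kcal/mol, is lower than that for the (methoxycarbonyl)methyl member, 1.9 kcal/mol. On the size of the difference, the blind forecast of 1.2 kcal/mol for the gap by which the ethoxycarbonyl member would lie below the other, both barriers taken in electronic energy above the separated molecules at ωB97M-V/def2-TZVP//B3LYP-D3(BJ)/def2-SVP in the gas phase, came out 1.1 kcal/mol too small, which counts as a hit. Going from one member to the other, the barrier in electronic energy above the separated molecules at ωB97M-V/def2-TZVP//B3LYP-D3(BJ)/def2-SVP in the gas phase of the ethoxycarbonyl member lies 2.3 kcal/mol below that of the (methoxycarbonyl)methyl member.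

Now we look at the two saddle points. By bond order is meant the Wiberg bond order in the IAO basis, at B3LYP-D3(BJ)/def2-SVP. The varied chain hangs on C7. The bond to ask about next is C2-C7. C2-C7 at the transition state of the (methoxycarbonyl)methyl member, 2.45 Å, is shorter than that bond at the transition state of the ethoxycarbonyl member, 2.53 Å. Across the forming ring stands C6-C9, and with it the overall progress of the two new bonds. The two members are about the same in the C6-C9 distance and the mean share of their change in bond order that the two forming bonds have made, all at the transition state.

Now we set the two new bonds side by side inside each member. C2-C7 at the transition state of the (methoxycarbonyl)methyl member, 2.45 Å, is shorter than C6-C9, 2.50 Å, and C6-C9 and C2-C7 are about equally far along at the transition state of the (methoxycarbonyl)methyl member. C6-C9 at the transition state of the ethoxycarbonyl member, 2.47 Å, is shorter than C2-C7, 2.53 Å, and at the transition state of the ethoxycarbonyl member, C6-C9 and C2-C7 are about equally far along. How evenly do the two bonds change? The saddle points show a synchronicity of 0.98 at the transition state of the (methoxycarbonyl)methyl member and a synchronicity of 0.93 at the transition state of the ethoxycarbonyl member. And where on the path do they stand? The transition state is early in both members. At the end of the path, the reaction energy in electronic energy between the separate, relaxed molecules of the two sides at ωB97M-V/def2-TZVP//B3LYP-D3(BJ)/def2-SVP in the gas phase for the ethoxycarbonyl member, -87.8 kcal/mol, is lower than that for the (methoxycarbonyl)methyl member, -85.5 kcal/mol. Going back to the barriers, the barrier in electronic energy above the separated molecules at B3LYP-D3(BJ)/def2-SVP in the gas phase for the ethoxycarbonyl member, -3.6 kcal/mol, is lower than that for the (methoxycarbonyl)methyl member, -1.3 kcal/mol.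

Does the C2-C7 distance at the transition state go along with the barrier here?

In this pair the lower barrier in electronic energy above the separated molecules at ωB97M-V/def2-TZVP//B3LYP-D3(BJ)/def2-SVP in the gas phase goes with the longer C2-C7 distance at the transition state.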